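`CC/[N+:5]([O-:8])=[CH:3]/c1ccccc1.FC(F)(F)[C:7]#[CH:4]`

One group changes and nothing else: the group on C7 is trifluoromethyl in one member and methoxy in the other. I write out both reactions. For the trifluoromethyl member: `CC/[N+:5]([O-:8])=[CH:3]/c1ccccc1.FC(F)(F)[C:7]#[CH:4]>>CC[N:5]1[O:8][CH:4]=[C:7](C(F)(F)F)[C@H:3]1c1ccccc1`. For the methoxy member: `CC/[N+:5]([O-:8])=[CH:3]/c1ccccc1.CO[C:7]#[CH:4]>>CC[N:5]1[O:8][CH:4]=[C:7](OC)[C@@H:3]1c1ccccc1`. The partner `CC/[N+:5]([O-:8])=[CH:3]/c1ccccc1` stays as it is. C7 is a carbon of the triple bond, and it is one end of the new bond C3-C7. The varied group sits directly on an atom that gains a bond. C4, its neighbour, is one end of the new bond O8-C4. Two bonds form, and a ring of five atoms closes through N5, O8, C4, C7 and C3. C3-N5 drops to a single bond and C4-C7 drops to a double bond in the same step.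

I have three questions. What does the swap do to the barrier? What happens to each new bond at the transition state? Where does each step end?

I start with energies, and I fix the terms: here the level is ωB97M-V/def2-TZVP//B3LYP-D3(BJ)/def2-SVP in the gas phase, energies are told in electronic energy and a barrier is measured from the separated molecules, save where something else is named. In the calculation, going from the trifluoromethyl member to the methoxy member raises the barrier in electronic energy above the separated molecules at ωB97M-V/def2-TZVP//B3LYP-D3(BJ)/def2-SVP in the gas phase by 6.9 kcal/mol, from 10.4 kcal/mol to 17.3 kcal/mol.

Now I look at each transition state. The group stands on C7. The bond to ask about next is C3-C7. In the optimised structures, C3-C7 at the transition state of the trifluoromethyl member, 2.27 Å, is longer than that bond at the transition state of the methoxy member, 2.15 Å. Then the neighbouring atom, C4, and its bond to O8. What distance does that pair show? O8-C4 at the transition state of the trifluoromethyl member, 1.97 Å, is shorter than that bond at the transition state of the methoxy member, 2.14 Å.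

I turn to bond order. Here by bond order is meant the Wiberg bond order in the IAO basis, at B3LYP-D3(BJ)/def2-SVP. How much of its change has each new bond made in each member? The two members are about the same in the share of its change in bond order that C3-C7 has made and the share of its change in bond order that O8-C4 has made, all at the transition state. Where on the path do the two saddle points stand? The transition state is early in both members.

Now the end of the step. The trifluoromethyl member arrives at `CCN1OC=C(C(F)(F)F)[C@H]1c1ccccc1`, and the methoxy member at `CCN1OC=C(OC)[C@@H]1c1ccccc1`. How do the two reaction energies compare? The reaction energy in electronic energy between the separate, relaxed molecules of the two sides at ωB97M-V/def2-TZVP//B3LYP-D3(BJ)/def2-SVP in the gas phase for the methoxy member, -49.8 kcal/mol, is higher than that for the trifluoromethyl member, -52.8 kcal/mol.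

I check the barriers once more with the method of the geometries. The barrier in electronic energy above the separated molecules at B3LYP-D3(BJ)/def2-SVP in the gas phase for the trifluoromethyl member, 5.5 kcal/mol, is lower than that for the methoxy member, 13.3 kcal/mol.

Does the O8-C4 distance at the transition state go along with the barrier in this pair?

In this pair the lower barrier in electronic energy above the separated molecules at ωB97M-V/def2-TZVP//B3LYP-D3(BJ)/def2-SVP in the gas phase goes with the shorter O8-C4 distance at the transition state.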